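In `N#CC[N:8]=[N+:4]=[N-:2]` a cyanomethyl group sits on N8, the nitrogen at one end of the azide chain N8, N4, N2. The methylene carbon of that group stands between N8 and the cyano group. As drawn, N8 carries no formal charge, N4 carries a positive one and N2 a negative one. In `CC(=O)O[CH:5]=[CH2:6]` an acetoxy group sits on C5 through its single-bonded oxygen. C5 thus bears that oxygen and one hydrogen, while C6 is a plain methylene end with two hydrogens. Which ends of the two molecules meet? The product `CC(=O)O[C@H:5]1[N:8](CC#N)[N:4]=[N:2][CH2:6]1` answers this: N8 is bonded to C5 and N2 is bonded to C6. The nitrogen end with the cyanomethyl group therefore meets the carbon with the acetoxy group, and the bare nitrogen end meets the methylene end. The new ring as drawn holds five atoms in the sequence C5, N8, N4, N2, C6: three adjacent nitrogens and two adjacent carbons. N8 now has three single bonds, to N4, to C5 and to the cyanomethyl carbon. C5 has four different neighbours, namely the acetoxy oxygen, N8, C6 and a hydrogen, and it is drawn as a stereocentre. The product drawing has no formal charges. The ester carbonyl and the cyano group bear no labels and stand unchanged on both sides of the arrow. N4-N2 is drawn as a double bond on both sides as well. At the saddle point the reacting atoms form a ring of five atoms. Energies are electronic, at B3LYP-D3(BJ)/def2-SVP; the barrier is counted from the complex of the two partners; each number in a solvent rests on single points at the gas-phase geometries and is set against the gas phase; 0.5 kcal/mol or less counts as about the same. The calculation finds a barrier of 16.4 kcal/mol in the gas phase. In the conductor-like model acetonitrile raises the barrier by 0.3 kcal/mol and toluene raises it by 0.2 kcal/mol: both count as about the same as in the gas phase. In SMD acetonitrile lowers the barrier by 0.7 kcal/mol and toluene lowers it by 1.0 kcal/mol. Between the conductor-like model and SMD the barrier differs most for toluene: by 1.2 kcal/mol, SMD's being the lower. The charges are IAO charges. The labelled atoms are the azide nitrogens N8, N4 and N2 and the alkene carbons C5 and C6: N8-C5 and N2-C6 form, and N8-N4 and C5-C6 each drop to a single bond. At the transition state the labelled atoms bear 0.19 e less charge, signs aside, than at the reactant end of the path. Of every 100 steps computed alike whose labelled atoms bear over 0.10 e less charge, signs aside, at the transition state, acetonitrile in the conductor-like model lowers the barrier in 31, leaves it about the same in 36 and raises it in 33: this step is one of the 36 with about the same barrier; in SMD acetonitrile lowers this step's barrier.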